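In `C[O:6][C:3][CH2:8]c1ccco1>>C[O:6]/[CH:3]=[CH:8]/c1ccco1`, H8-C3 forms and H8-C8 breaks. The step drawn here, read from left to right, is a 1,2-shift of hydrogen in a singlet carbene. The reactant is an open-chain carbene: C3 has two neighbours, O6 and C8, and bears no hydrogen. O6 joins C3 to a methyl group, so the carbene carbon carries a methoxy group. C8 is a methylene carbon; its substituents are C3, the furan ring and two hydrogens, of which H8 is the one that migrates. C8-C3 is drawn as a single bond in the reactant. The furan ring is five-membered, with four carbons and one oxygen, and it is attached to C8 through the ring carbon next to the ring oxygen. Neither the ring nor the methyl group holds a bond that changes in this step. The migrating hydrogen passes between adjacent atoms, from C8 to its neighbour C3, and the carbon skeleton stays as drawn. Both structures are neutral and hold the same atoms. The product is an enol ether: C8-C3 rises to a double bond, C3 now bears O6, the former H8 and C8, and C8 bears one hydrogen and the furan ring. As drawn, the methoxy group and the ring stand trans across that double bond. Both barriers are electronic energies in the gas phase, counted from the reactant at its lowest located minimum, on geometries from B3LYP-D3(BJ)/def2-SVP. This step's barrier is 18.7 kcal/mol at B3LYP-D3(BJ)/def2-SVP and 20.9 kcal/mol at ωB97M-V/def2-TZVP: it moves by +2.2 kcal/mol. For that change the class's median is +0.8 kcal/mol over 117 steps computed alike; eight of ten lie between -0.7 kcal/mol and +2.2 kcal/mol; this step lies at the upper edge of that span. The barrier at B3LYP-D3(BJ)/def2-SVP with the class's median added came within 1.5 kcal/mol of the barrier at ωB97M-V/def2-TZVP in eight of ten or more of these steps: allow for as much on a next step of the class. For this step the sum is 19.5 kcal/mol and the barrier at ωB97M-V/def2-TZVP 20.9 kcal/mol: 1.4 kcal/mol apart, within the allowance; taken as it is, the barrier at B3LYP-D3(BJ)/def2-SVP misses that at ωB97M-V/def2-TZVP by 2.2 kcal/mol; this step is one of the 117 steps counted.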